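Question: how high is the barrier of the step `Br/[CH:8]=[CH:2]/[CH:4]=[CH2:3].C[C:6](C(=O)C(F)(F)F)=[CH2:1]>>C[C@:6]1(C(=O)C(F)(F)F)[CH2:3][CH:4]=[CH:2][C@@H:8](Br)[CH2:1]1`, and how many numbers can that one barrier take?

The reacting atoms form a ring of six atoms: C3, C4, C2, C8, C1 and C6. In that ring C3-C6 forms and C8-C1 forms. C3 is the methylene end of the diene and C8 carries the bromine, while C1 is the methylene end of the other partner and C6 carries its methyl and trifluoroacetyl groups. C3-C4, C2-C8 and C6-C1 each drop to a single bond, and C4-C2 rises to a double bond. As drawn, from left to right, this step is a Diels-Alder reaction. The transition state is endo, with the trifluoroacetyl group as reference, and s-cis.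

One saddle point, then, and three questions about its height. From which zero is the climb counted, which level of theory gives the energy, and what does a continuum medium do to it?

What follows is electronic energy at ωB97M-V/def2-TZVP on geometries from B3LYP-D3(BJ)/def2-SVP in the gas phase, with each barrier counted from the separated molecules, wherever nothing else is named. For this saddle point the calculation gives a barrier that comes to 17.2 kcal/mol in electronic energy above the separated molecules at ωB97M-V/def2-TZVP//B3LYP-D3(BJ)/def2-SVP in the gas phase.

The two partners also form a complex at the reactant end of the path, and that minimum is a starting point of its own. Counted from there, the step has a barrier that comes to 18.4 kcal/mol in electronic energy above the complex of the two partners at ωB97M-V/def2-TZVP//B3LYP-D3(BJ)/def2-SVP in the gas phase. How far apart do the two zeros lie at the level of the geometries? Counted from the complex of the two partners the barrier in electronic energy at B3LYP-D3(BJ)/def2-SVP in the gas phase is 3.4 kcal/mol higher than counted from the separated molecules. The depth of the complex is no sharp number here: in a double-zeta basis close partners borrow each other's basis functions, and that lowers both the complex and the transition state by a few kcal/mol against the separated molecules.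

The next thing to vary is the level of theory, with the geometries held fixed. On the geometries optimised at B3LYP-D3(BJ)/def2-SVP, the saddle point's and those of the minima on both sides, the barrier in electronic energy above the separated molecules in the gas phase comes to 9.6 kcal/mol at B3LYP-D3(BJ)/def2-SVP, 21.2 kcal/mol at B3LYP/6-31G(d), 14.0 kcal/mol at ωB97X-D/def2-SVP and 17.2 kcal/mol at ωB97M-V/def2-TZVP. Measured against the level of the geometries, from B3LYP-D3(BJ)/def2-SVP to B3LYP/6-31G(d)//B3LYP-D3(BJ)/def2-SVP the barrier, counted from the separated molecules, rises by 11.6 kcal/mol; both barriers are in electronic energy in the gas phase. In the same comparison, from B3LYP-D3(BJ)/def2-SVP to ωB97X-D/def2-SVP//B3LYP-D3(BJ)/def2-SVP the barrier, counted from the separated molecules, rises by 4.4 kcal/mol; both barriers are in electronic energy in the gas phase.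

What remains is the medium of the calculation. At B3LYP-D3(BJ)/def2-SVP, in electronic energy, a conductor-like polarizable continuum model of acetonitrile in place of the gas phase moves the barrier, counted from the separated molecules, by 0.4 kcal/mol: the two values count as about the same, and at B3LYP-D3(BJ)/def2-SVP, in electronic energy, the SMD (solvation model based on density) continuum model of acetonitrile in place of the gas phase moves the barrier, counted from the separated molecules, by 0.8 kcal/mol: the two values count as about the same. The other medium comes next. At B3LYP-D3(BJ)/def2-SVP, in electronic energy, a conductor-like polarizable continuum model of toluene in place of the gas phase moves the barrier, counted from the separated molecules, by 0.1 kcal/mol: the two values count as about the same, and at B3LYP-D3(BJ)/def2-SVP, in electronic energy, the SMD (solvation model based on density) continuum model of toluene in place of the gas phase moves the barrier, counted from the separated molecules, by 0.1 kcal/mol: the two values count as about the same.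

The step leads to the ring `C[C@]1(C(=O)C(F)(F)F)CC=C[C@@H](Br)C1`. The path shows a reaction energy that comes to -33.3 kcal/mol in electronic energy between the minima at the two ends of the path at B3LYP-D3(BJ)/def2-SVP in the gas phase. The path also shows a reaction energy that comes to -37.4 kcal/mol in electronic energy between the minima at the two ends of the path at ωB97M-V/def2-TZVP//B3LYP-D3(BJ)/def2-SVP in the gas phase.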